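`C[CH:8]=[C:4]=O.COC(OC)[CH:6]=[O:1]>>COC(OC)[C@H:6]1[C@H:8](C)[C:4](=O)[O:1]1`

`O=[C:4]=[CH:8]Br.COC(OC)[CH:6]=[O:1]>>COC(OC)[C@H:6]1[C@H:8](Br)[C:4](=O)[O:1]1`

Taken from left to right as drawn, the one reaction is a [2+2] cycloaddition of a ketene with a carbonyl compound to a beta-lactone and so is the other.

One group separates the two reactions: the methyl member carries a methyl group where the bromo member carries a bromine atom. On the left-hand side of each reaction stand two molecules. One is a ketene, with C8 doubly bonded to C4 and C4 doubly bonded to its oxygen; the other is an aldehyde, with C6 doubly bonded to O1 and joined to a carbon that bears two methoxy groups. On the right-hand side stands one molecule, a beta-lactone, whose four-membered ring runs C6, C8, C4, O1. The right-hand side has two bonds that the left-hand side has not: C8-C6 forms between the outer ketene carbon and the aldehyde carbon, and C4-O1 forms between the middle ketene carbon and the aldehyde oxygen. No pair of atoms bonded on the left is parted on the right; C8-C4 drops to a single bond, and C6-O1 drops to a single bond. The changed group stands directly on C8, an atom whose bonds change. On the left C8 holds it beside one hydrogen as the outer ketene carbon; on the right C8 is a ring carbon that holds it beside that hydrogen, with C4 and C6 as its ring neighbours.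

Two reaction energies within 1.0 kcal/mol of each other are too close to call; otherwise the more negative one is named as the lower; gas phase and electronic energy are common to the four reaction energies; for both members the reaction energy is taken between the separate, relaxed molecules of the two sides, right-hand side less left-hand side; at neither level is a structure relaxed again: reactants and products stand as optimised at B3LYP-D3(BJ)/def2-SVP.

At B3LYP-D3(BJ)/def2-SVP, -39.2 kcal/mol is computed as the reaction energy of the methyl member, -41.2 kcal/mol as that of the bromo member; the two differ by 2.0 kcal/mol, with the bromo member the lower.

The methyl member has a reaction energy of -39.3 kcal/mol at ωB97M-V/def2-TZVP, the bromo member one of -41.3 kcal/mol; the bromo member's reaction energy is the lower of the two, by 2.0 kcal/mol.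

Run the bromo member's reaction forwards and the methyl member's backwards, on paper: the energy of that exchange is the bromo member's reaction energy less the methyl member's.

Putting ωB97M-V/def2-TZVP in place of B3LYP-D3(BJ)/def2-SVP shifts the methyl member's reaction energy by -0.1 kcal/mol and the bromo member's by -0.1 kcal/mol: the difference stays at -2.0 kcal/mol, the same to the tenth.

From 357 reactions of this class 461 pairs were formed and counted: a pair's difference changes by a median of 0.4 kcal/mol, against 0.8 kcal/mol for a reaction energy alone, both as sizes; in eight pairs out of ten the change is 0.9 kcal/mol or less; 393 pairs can be ranked at B3LYP-D3(BJ)/def2-SVP, and at ωB97M-V/def2-TZVP the ranking is unchanged in 382, reversed in none and lost, as too close, in 11; that count includes this pair.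

In the case of one more pair from this class, carry the difference at B3LYP-D3(BJ)/def2-SVP over unchanged; eight times out of ten the difference at ωB97M-V/def2-TZVP lies within 0.9 kcal/mol of that; the lower member stays the lower in 382 of 393 pairs that can be ranked; single reaction energies are shifted at least twice as much, 0.8 kcal/mol against 0.4 kcal/mol in the median; the accuracy of either level is not what these counts test.

The rule holds exactly here: the difference is the same to the tenth at both settings; and the bromo member keeps the lower reaction energy from B3LYP-D3(BJ)/def2-SVP to ωB97M-V/def2-TZVP.

How often such an estimate holds was counted on some computed cases of the class; for further cases it may hold less often.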